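I start at the reactant end, with the reaction as drawn: `Fc1ccccc1[NH2+:9][BH3-:4].FC[CH:6]=[O:3]>>Fc1ccccc1[NH:9][BH2:4].FC[CH2:6][OH:3]`. The step drawn here, read from left to right, is a transfer of two hydrogens from an amine borane to a carbonyl group. The left-hand partner, `[BH3-:4][NH2+:9]c1ccccc1F`, has N9 bonded to B4 and to a benzene ring that carries a fluorine. N9 bears two hydrogens, and H9 is the one to follow. B4 bears three, and H4 is the one to follow there. The other partner, `[O:3]=[CH:6]CF`, is an aldehyde: C6 is double-bonded to O3 and carries a fluoromethyl group.

Reading across the arrow, H4 ends up on C6 and H9 ends up on O3. So two bonds form, H4-C6 and H9-O3, and two break, B4-H4 and H9-N9. C6-O3 drops to a single bond.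

The arrow tells me which atoms moved; for how they get there I need the calculation. Energies are given in electronic energy at B3LYP-D3(BJ)/def2-SVP in the gas phase and a barrier is counted from the complex of the two partners, unless something else is named. For the bonds, the charges are IAO charges and the bond orders are of Wiberg's kind, in the IAO basis. The bonds to look at are the new ones, H9-O3 and H4-C6, and the old ones, H9-N9 and B4-H4. At 2% of the stretch of the path in which the bonds change, the electronic energy at B3LYP-D3(BJ)/def2-SVP in the gas phase is 3.5 kcal/mol above the complex of the two partners, with H9-O3 at 1.78 Å (bond order 0.08), H4-C6 at 2.02 Å (0.07), H9-N9 at 1.03 Å (0.81), B4-H4 at 1.23 Å (0.89).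

How high is the top of this path? The calculation gives a 6.6 kcal/mol barrier at B3LYP-D3(BJ)/def2-SVP in the gas phase, in electronic energy, above the complex of the two partners. Beside it stands an 11.5 kcal/mol barrier at ωB97M-V/def2-TZVP//B3LYP-D3(BJ)/def2-SVP in the gas phase, in electronic energy, above the complex of the two partners.

Where does the transition state lie? The transition state lies at 36% of the stretch of the path in which the bonds change. How far have the four bonds moved there? At the transition state the four forming and breaking bonds stand, on average, at 34% of their change in bond order; under 40% counts as early and over 60% as late, so it is early; the per cent of the stretch measures something else, the place on the way. The path has a single stage.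

Now H9, the hydrogen that leaves N9 for O3. Do H9-N9 and H9-O3 change one after the other, or as a pair? Along the path H9-O3 and H9-N9 change together. Placed on the path, H9-O3 reaches half of its change at 43% of the stretch of the path in which the bonds change, and H9-N9 reaches half of its change at 43% of that stretch.

Turn to H4, the hydrogen that leaves B4 for C6. Which of its two bonds stands further along at the transition state? B4-H4 and H4-C6 are about equally far along at the transition state. And how does B4-H4 stand against the two bonds at H9 at that point? B4-H4 is further along than H9-O3 at the transition state, and at the transition state, H9-N9 is less advanced than B4-H4.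

Then the same four bonds once more, H9-O3, H4-C6, H9-N9 and B4-H4, on the product side of the transition state. At 97% of the stretch of the path in which the bonds change, the electronic energy at B3LYP-D3(BJ)/def2-SVP in the gas phase is 16.4 kcal/mol below the complex of the two partners, with H9-O3 at 0.97 Å (bond order 0.80), H4-C6 at 1.11 Å (0.91), H9-N9 at 1.94 Å (0.07), B4-H4 at 2.16 Å (0.04). At 97% of that stretch the path is not yet at its end: the energy there lies 6.2 kcal/mol above the minimum at the product end of the path. For the whole step, the calculation arrives at a -22.6 kcal/mol reaction energy at B3LYP-D3(BJ)/def2-SVP in the gas phase, in electronic energy, between the minima at the two ends of the path.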